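Read from the drawing, `C[C@@:8]1(c2cccc(C#N)c2)[CH:7]=[CH:5][CH2:1]1>>C/[C:8](c1cccc(C#N)c1)=[CH:7]/[CH:5]=[CH2:1]` places a methyl group and an aryl ring on C8, one hydrogen each on C7 and C5, and two hydrogens on C1. As drawn, from left to right, this step is an electrocyclic ring opening of a cyclobutene. The reactant, `C[C@@:8]1(c2cccc(C#N)c2)[CH:7]=[CH:5][CH2:1]1`, is built on a four-membered carbocycle: C8 is joined to C7 and to C1, C7 is double-bonded to C5, and C5 is joined to C1. C8 is a quaternary carbon and the one stereocentre of the reactant, with four different groups on it: the methyl group, the aryl ring, C7 and C1. The aryl ring is a benzene ring bound to C8 through one of its carbons, and it carries a cyano group in the meta position to that carbon. The cyano group stands outside the set of atoms whose bonds change. C1 is a methylene carbon with no substituent beyond its two hydrogens. Four bonds change, all of them among C8, C7, C5 and C1. C8-C1 breaks, and the four-membered ring is lost. C8-C7 rises to a double bond. C5-C1 rises to a double bond. C7-C5 drops to a single bond. The product, `C/[C:8](c1cccc(C#N)c1)=[CH:7]/[CH:5]=[CH2:1]`, is an open-chain conjugated diene with a terminal methylene at C1. C8 is now an alkene carbon bearing the methyl group and the aryl ring, its stereocentre is gone, and as drawn C5 stands trans to the methyl group across the new double bond. Electronic energies in the gas phase, barriers from the reactant at its lowest located minimum; both levels on geometries from B3LYP-D3(BJ)/def2-SVP. At B3LYP-D3(BJ)/def2-SVP this step's barrier is 32.8 kcal/mol, at B3LYP-D3(BJ)/def2-TZVP 31.1 kcal/mol: a move by -1.7 kcal/mol. Eight of ten of the 208 steps of its class computed alike show a move between -2.4 kcal/mol and -1.6 kcal/mol, with a median of -2.1 kcal/mol: this step lies inside that span. What to allow for on a next step of this class computed alike: 0.5 kcal/mol around the barrier at B3LYP-D3(BJ)/def2-SVP with the class's median added, as in eight of ten or more of these steps. Tried on this step: 30.7 kcal/mol expected, 31.1 kcal/mol found at B3LYP-D3(BJ)/def2-TZVP: off by 0.4 kcal/mol, inside the allowance.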